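A trimethylsilyl group sits on one alkene carbon and a trichloromethyl group on the imidate carbon in the step as drawn: `C[Si](C)(C)/[CH:6]=[CH:3]/[CH2:4][O:7][C:9](C(Cl)(Cl)Cl)=[NH:2]>>C[Si](C)(C)[C@H:6]([CH:3]=[CH2:4])[NH:2][C:9](C(Cl)(Cl)Cl)=[O:7]`. As drawn, from left to right, this step is a [3,3]-sigmatropic rearrangement of an allylic imidate to an amide (the Overman type). The silyl-bearing carbon is C6, which shares the double bond of the allyl chain with C3. The chain ends at C4, a methylene bonded to O7. O7 links the chain to C9, which carries the trichloromethyl group and a double bond to N2, and N2 has one hydrogen on it. In the step, N2-C6 forms and O7-C4 breaks. C9-O7 rises to a double bond and N2-C9 drops to a single bond, which makes C9 the carbonyl carbon of a trichloroacetamide. C3-C6 drops to a single bond and C4-C3 rises to a double bond, which turns C3 and C4 into a terminal vinyl group. In the product, C6 has four different partners: the silyl group, a hydrogen, N2 and C3. It is drawn with one defined configuration. The level is B3LYP-D3(BJ)/def2-SVP throughout, and the kind of energy is electronic; a solvent model enters by single points alone, on the geometries optimised in the gas phase; the zero of every barrier is the reactant at its lowest located minimum. For this step the calculation gives a barrier of 28.8 kcal/mol in the gas phase and of 27.2 kcal/mol in a conductor-like polarizable continuum model of acetonitrile; the shift with the change of medium is -1.6 kcal/mol. Across the 395 steps counted in this class, a median shift of -1.9 kcal/mol is found, and a span of -3.3 kcal/mol to -0.4 kcal/mol for eight of ten; this step, itself counted, lies within that span. Where a further step of this class comes in, its barrier in the gas phase less 1.9 kcal/mol stands for the one in the conductor-like model of acetonitrile; the margin on that is 1.5 kcal/mol, the span's greatest distance from the median; no error of a continuum model is in that margin, only the spread of the shift; more than half of the median shift is margin here (1.5 kcal/mol of 1.9 kcal/mol): the direction carries to a further step, the size much less so. On the present step 28.8 kcal/mol less 1.9 kcal/mol comes out at 26.9 kcal/mol; the calculation in the conductor-like model of acetonitrile gives 27.2 kcal/mol, and that leaves 0.3 kcal/mol, inside the margin; without the 1.9 kcal/mol of the rule the gap is 1.6 kcal/mol. The transition state computed for this step is a chair.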